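Look first at what sits on the reacting atoms. In `CS[CH:7]=[C:2]=O` the carbon C7 carries a methylthio group and one hydrogen, and its neighbour C2 carries the oxygen. In `C1[CH:6]=[CH:3]1` the carbons C6 and C3 are the two ends of the double bond, and a single methylene carbon ties them into a three-membered ring. What has to happen? C7-C3 forms and C2-C6 forms. C7-C2 drops to a single bond, and C6-C3 drops to a single bond. The product `CS[C@@H]1C(=O)[C@H]2C[C@H]21` is a four-membered ring with a ketone, fused to the three-membered ring that was there from the start.

How high would you put the climb with the drawings alone in front of you? A forecaster who saw only the structures expected the ring double bond to be a very willing nucleophilic partner. The forecaster reasoned that its distorted geometry goes with a high-lying occupied orbital. The forecaster thought that the sulfur substituent could stabilise negative character growing at the ketene end, and that it should leave the approach open. It therefore expected a barrier well under that of a plain ketene meeting an ordinary alkene. For the reaction energy the forecaster argued that two new single bonds in place of two pi bonds should release energy. It also expected the doubly small-ringed product to cancel what the saturated three-membered ring gives back, so that the release should stay moderate.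

Now you need a convention: what follows is electronic energy at ωB97M-V/def2-TZVP on geometries from B3LYP-D3(BJ)/def2-SVP in the gas phase wherever nothing else is named, with each barrier counted from the separated molecules. For this saddle point the calculation finds a barrier of 18.4 kcal/mol in electronic energy above the separated molecules at ωB97M-V/def2-TZVP//B3LYP-D3(BJ)/def2-SVP in the gas phase. On the height of the climb, the blind forecast of 18.0 kcal/mol for the barrier in electronic energy above the separated molecules at ωB97M-V/def2-TZVP//B3LYP-D3(BJ)/def2-SVP in the gas phase lies 0.4 kcal/mol under the calculated value and counts as a hit. Across the whole step the computed result is a reaction energy of -53.6 kcal/mol in electronic energy between the separate, relaxed molecules of the two sides at ωB97M-V/def2-TZVP//B3LYP-D3(BJ)/def2-SVP in the gas phase. The blind forecast of -30.0 kcal/mol for the reaction energy in electronic energy between the separate, relaxed molecules of the two sides at ωB97M-V/def2-TZVP//B3LYP-D3(BJ)/def2-SVP in the gas phase lies 23.6 kcal/mol over the calculated value.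

Is that one barrier the only number you can quote for this saddle point? Keep the geometries and change the level: on the geometries optimised at B3LYP-D3(BJ)/def2-SVP, the saddle point's and those of the minima on both sides, the barrier in electronic energy above the separated molecules in the gas phase comes to 11.8 kcal/mol at B3LYP-D3(BJ)/def2-SVP, 16.3 kcal/mol at B3LYP/6-31G(d), 11.4 kcal/mol at PBE0-D3(BJ)/def2-TZVP, 16.9 kcal/mol at ωB97X-D/def2-SVP and 18.4 kcal/mol at ωB97M-V/def2-TZVP. Take the shifts one at a time. Set against B3LYP-D3(BJ)/def2-SVP, B3LYP/6-31G(d)//B3LYP-D3(BJ)/def2-SVP raises the barrier, counted from the separated molecules, by 4.6 kcal/mol, both in electronic energy in the gas phase. Set against B3LYP-D3(BJ)/def2-SVP, PBE0-D3(BJ)/def2-TZVP//B3LYP-D3(BJ)/def2-SVP moves the barrier, counted from the separated molecules, by 0.4 kcal/mol, which counts as about the same, both in electronic energy in the gas phase. Set against B3LYP-D3(BJ)/def2-SVP, ωB97X-D/def2-SVP//B3LYP-D3(BJ)/def2-SVP raises the barrier, counted from the separated molecules, by 5.1 kcal/mol, both in electronic energy in the gas phase.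

What does a surrounding medium do? Begin with toluene, where going from the gas phase to a conductor-like polarizable continuum model of toluene at B3LYP-D3(BJ)/def2-SVP, in electronic energy, moves the barrier, counted from the separated molecules, by 0.7 kcal/mol, which counts as about the same. With the other model of the same solvent, going from the gas phase to the SMD (solvation model based on density) continuum model of toluene at B3LYP-D3(BJ)/def2-SVP, in electronic energy, moves the barrier, counted from the separated molecules, by 0.4 kcal/mol, which counts as about the same. Turn then to acetonitrile: going from the gas phase to a conductor-like polarizable continuum model of acetonitrile at B3LYP-D3(BJ)/def2-SVP, in electronic energy, lowers the barrier, counted from the separated molecules, by 1.4 kcal/mol. Going from the gas phase to the SMD (solvation model based on density) continuum model of acetonitrile at B3LYP-D3(BJ)/def2-SVP, in electronic energy, lowers the barrier, counted from the separated molecules, by 1.5 kcal/mol.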